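I read the drawing first: `C1CC12[CH:6]=[CH:8][CH:1]=[CH:7]2.COC(=O)OC[CH:3]=[O:9]>>COC(=O)OC[C@H:3]1[C@H:6]2C3(CC3)[C@H:7]([CH:1]=[CH:8]2)[O:9]1`. C3 is an aldehyde carbon, double-bonded to O9. It carries a methylene that leads to a carbonate group. C6 and C7 are the two ends of a diene in a five-membered ring. Both are joined to the ring carbon that also belongs to a spiro cyclopropane. Two bonds form: C6-C3 and C7-O9. C3-O9 drops to a single bond. C6-C8 drops to a single bond. C1-C7 drops to a single bond. C8-C1 rises to a double bond. The path here is the exo one, and at the transition state the reacting atoms form a ring of six atoms. The step drawn here, read from left to right, is a hetero-Diels-Alder reaction of a diene with a heterodienophile.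

The forecaster reasoned that an aldehyde carbonyl is a poor dienophile next to an activated alkene. It argued that the carbonyl pi bond is strong. It expected the empty orbital of the carbonyl to lie away from the filled orbital of the diene. The carbonate should help a little through the methylene. The spiro cyclopropane should donate mildly into the diene and should ease the barrier slightly. The forecaster assumed that the ring keeps the diene ready to react. For the overall energy, the forecaster reasoned that two pi bonds become two sigma bonds. It expected the loss of the carbonyl pi bond and the ring of the bicyclic product to cost energy. It expected a step clearly downhill, less so than an all-carbon cycloaddition.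

Now I fix my frame. Unless something else is named, barriers are counted from the separated molecules and given in electronic energy, in the gas phase, at ωB97M-V/def2-TZVP//B3LYP-D3(BJ)/def2-SVP. The calculation gives a 20.7 kcal/mol barrier above the separated molecules, in electronic energy at ωB97M-V/def2-TZVP//B3LYP-D3(BJ)/def2-SVP in the gas phase. The blind forecast of 19.0 kcal/mol for the barrier in electronic energy above the separated molecules at ωB97M-V/def2-TZVP//B3LYP-D3(BJ)/def2-SVP in the gas phase turned out 1.7 kcal/mol too low, which counts as a hit.

I go through the kinds of energy in turn. Zero-point energy is the vibrational energy that a molecule keeps even in its lowest state. With it I get a 22.8 kcal/mol barrier above the separated molecules, in electronic energy with zero-point energy at ωB97M-V/def2-TZVP//B3LYP-D3(BJ)/def2-SVP in the gas phase. Enthalpy comes next, with a 22.0 kcal/mol barrier above the separated molecules, in enthalpy at ωB97M-V/def2-TZVP//B3LYP-D3(BJ)/def2-SVP in the gas phase. Then I take free energy and find a 36.0 kcal/mol barrier above the separated molecules, in free energy (harmonic, 1 atm) at ωB97M-V/def2-TZVP//B3LYP-D3(BJ)/def2-SVP in the gas phase. Treating the low modes after Grimme, I have a 36.7 kcal/mol barrier above the separated molecules, in free energy (low modes after Grimme, 1 atm) at ωB97M-V/def2-TZVP//B3LYP-D3(BJ)/def2-SVP in the gas phase. The standard state is my last switch. The harmonic treatment now shows a 34.2 kcal/mol barrier above the separated molecules, in free energy (harmonic, 1 M) at ωB97M-V/def2-TZVP//B3LYP-D3(BJ)/def2-SVP in the gas phase. The Grimme treatment shows a 34.8 kcal/mol barrier above the separated molecules, in free energy (low modes after Grimme, 1 M) at ωB97M-V/def2-TZVP//B3LYP-D3(BJ)/def2-SVP in the gas phase.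

Now the zero. So far I have counted from the separated molecules. A second starting point carries a 27.8 kcal/mol barrier above the complex of the two partners, in electronic energy at ωB97M-V/def2-TZVP//B3LYP-D3(BJ)/def2-SVP in the gas phase. In free energy the same start carries a 32.9 kcal/mol barrier above the complex of the two partners, in free energy (harmonic, 1 atm) at ωB97M-V/def2-TZVP//B3LYP-D3(BJ)/def2-SVP in the gas phase.

Where does the step lead? The path ends with a -3.8 kcal/mol reaction energy between the minima at the two ends of the path, in electronic energy at ωB97M-V/def2-TZVP//B3LYP-D3(BJ)/def2-SVP in the gas phase. The two sides show a -10.9 kcal/mol reaction energy between the separate, relaxed molecules of the two sides, in electronic energy at ωB97M-V/def2-TZVP//B3LYP-D3(BJ)/def2-SVP in the gas phase. The blind forecast of -13.0 kcal/mol for the reaction energy in electronic energy between the separate, relaxed molecules of the two sides at ωB97M-V/def2-TZVP//B3LYP-D3(BJ)/def2-SVP in the gas phase turned out 2.1 kcal/mol too low.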